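Note to self, on this one step. What the forecaster could see: the structures, the bonds that change, the level and the medium. What it could not see: any number of the calculation. Start where it started, with the drawing: `[N-:3]=[N+:8]=[O:7].C[Si](C)(C)[C:4](C)=[CH2:5]>>C[Si](C)(C)[C@@:4]1(C)[N:3]=[N:8][O:7][CH2:5]1`.

The step drawn here, read from left to right, is a 1,3-dipolar cycloaddition of nitrous oxide to an alkene.

Partner A is `[N-:3]=[N+:8]=[O:7]`, which bears N3, O7 and N8, and partner B is `[CH2:5]=[C:4](C)[Si](C)(C)C`, which bears C4 and C5.

Read the product ring around from C4: N3, N8, O7, C5 and back to C4, five atoms in all. C4 carries the trimethylsilyl group and a methyl group, and C5 is the methylene end of the old double bond. O7-C5 and N3-C4 are the two bonds that form. C5-C4 drops to a single bond, and O7-N8 drops to a single bond as well. The product keeps a double bond between N3 and N8.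

Now the forecast, from those drawings alone. The forecaster reasoned that the dipole was a weak one and would be reluctant to bend. The forecaster argued that this would weigh on the barrier, and that the groups on C4 would add to it. The forecaster thought C5 would be the more accessible end of the alkene. The forecaster reasoned that the silyl and methyl groups would push the dipole away from C4. The forecaster expected O7-C5 to be the shorter of the two forming bonds at the transition state, with N3-C4 staying longer. The forecaster judged that the bending of the dipole, the long bonds and a clearly exothermic step would put the transition state in the central region.

Now the calculation, geometry first. The optimised transition state has O7-C5 at 2.05 Å at the transition state.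

The forecast of 2.10 Å for O7-C5 is 0.05 Å longer than the calculated value and counts as a hit.

The nitrogen-carbon bond appears as N3-C4 at 2.04 Å; the forecast of 2.30 Å for N3-C4 is 0.26 Å longer than the calculated value.

For comparison, the finished ring has O7-C5 at 1.43 Å at the product end of the path and N3-C4 at 1.48 Å.

Lengths alone leave open how much bonding is there, so bond orders come next. By bond order is meant the Wiberg bond order in the IAO basis, by charge the IAO charge, at B3LYP-D3(BJ)/def2-SVP.

The forming bonds appear as O7-C5 with a bond order of 0.36 at the transition state and N3-C4 with a bond order of 0.42. Inside the partners the same structure has O7-N8 with a bond order of 1.38, C5-C4 with a bond order of 1.47 and N3-N8 with a bond order of 2.08.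

How far have the forming bonds come? O7-C5 stands at 38% of its change in bond order, and N3-C4 stands at 43% of its change in bond order. The two forming bonds have made 40% of their change in bond order on average.

On the look of the saddle point: the blind forecast that the transition state would be central holds: the transition state is central. The path runs in one stage.

Next, the frontier orbitals of the separate molecules. Partner A has the HOMO of partner A at -9.4 eV at B3LYP-D3(BJ)/def2-SVP and the LUMO of partner A at -0.5 eV at B3LYP-D3(BJ)/def2-SVP. Partner B has the HOMO of partner B at -6.9 eV at B3LYP-D3(BJ)/def2-SVP and the LUMO of partner B at 0.1 eV at B3LYP-D3(BJ)/def2-SVP. The gap from the HOMO of partner A to the LUMO of partner B at B3LYP-D3(BJ)/def2-SVP, 9.5 eV, is larger than the gap from the HOMO of partner B to the LUMO of partner A at B3LYP-D3(BJ)/def2-SVP, 6.4 eV.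

That leaves the energies. Unless something else is named, barriers are counted from the separated molecules and given in electronic energy, in the gas phase, at ωB97M-V/def2-TZVP//B3LYP-D3(BJ)/def2-SVP.

Start with the cost of getting each molecule into shape. Partner A needs 35.4 kcal/mol of electronic energy to distort partner A into its transition-state shape at B3LYP-D3(BJ)/def2-SVP in the gas phase. Partner B needs 8.5 kcal/mol of electronic energy to distort partner B into its transition-state shape at B3LYP-D3(BJ)/def2-SVP in the gas phase. Once the two are in contact, the calculation has an electronic interaction energy of -22.4 kcal/mol between the two distorted partners at the transition state at B3LYP-D3(BJ)/def2-SVP in the gas phase.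

For the step as a whole, the two ends of the path are separated by a reaction energy of -12.3 kcal/mol at ωB97M-V/def2-TZVP//B3LYP-D3(BJ)/def2-SVP in the gas phase, in electronic energy, between the separate, relaxed molecules of the two sides.

Last comes the climb itself. The geometry's own functional gives a 21.6 kcal/mol barrier at B3LYP-D3(BJ)/def2-SVP in the gas phase, in electronic energy, above the separated molecules. The figure to keep is a 27.3 kcal/mol barrier at ωB97M-V/def2-TZVP//B3LYP-D3(BJ)/def2-SVP in the gas phase, in electronic energy, above the separated molecules.

The blind forecast of 30.0 kcal/mol for the barrier in electronic energy above the separated molecules at ωB97M-V/def2-TZVP//B3LYP-D3(BJ)/def2-SVP in the gas phase lies 2.7 kcal/mol over the calculated value.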